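Bonds to make and break, straight off, from `CO[c:1]1[cH:5][cH:6]o[cH:7]1.FC[CH:2]=[O:9]>>CO[C:1]1=[CH:5][C@H:6]2O[C@@H:7]1[C@H:2](CF)[O:9]2`: C7-C2 forms and C6-O9 forms. C2-O9 drops to a single bond. C7-C1 and C5-C6 drop to single bonds, and C1-C5 rises to a double bond. I check the atoms. C6 and C7 both stand next to the oxygen of the five-membered ring, so C2 and O9 end up linking those two ring carbons. C7 also stands next to C1, which bears the methoxy group. C2 bears the fluoromethyl group. The step drawn here, read from left to right, is a hetero-Diels-Alder reaction of a diene with a heterodienophile. At the transition state the reacting atoms form a ring of six atoms, and the shape is exo.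

How high is that saddle point? And what becomes of its height when I change the kind of energy, and then the level?

I fix one baseline: unless the sentence names something else, read every energy as electronic energy at ωB97M-V/def2-TZVP on geometries from B3LYP-D3(BJ)/def2-SVP in the gas phase and every barrier as measured from the separated molecules. In the calculation, the step has a barrier that comes to 15.2 kcal/mol in electronic energy above the separated molecules at ωB97M-V/def2-TZVP//B3LYP-D3(BJ)/def2-SVP in the gas phase.

I take zero-point energy next, and the saddle point carries a barrier that comes to 17.6 kcal/mol in electronic energy with zero-point energy above the separated molecules at ωB97M-V/def2-TZVP//B3LYP-D3(BJ)/def2-SVP in the gas phase. Enthalpy is my next stop, and there I have a barrier that comes to 16.6 kcal/mol in enthalpy above the separated molecules at ωB97M-V/def2-TZVP//B3LYP-D3(BJ)/def2-SVP in the gas phase. Now free energy: the step has a barrier that comes to 31.0 kcal/mol in free energy (harmonic, 1 atm) above the separated molecules at ωB97M-V/def2-TZVP//B3LYP-D3(BJ)/def2-SVP in the gas phase. Then the low modes get their own treatment, and I read a barrier that comes to 31.1 kcal/mol in free energy (low modes after Grimme, 1 atm) above the separated molecules at ωB97M-V/def2-TZVP//B3LYP-D3(BJ)/def2-SVP in the gas phase.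

One more choice remains. A standard state is the reference concentration at which every dissolved species is counted in a free energy. On the molar footing the step carries a barrier that comes to 29.1 kcal/mol in free energy (harmonic, 1 M) above the separated molecules at ωB97M-V/def2-TZVP//B3LYP-D3(BJ)/def2-SVP in the gas phase. With the low modes treated again, I have a barrier that comes to 29.2 kcal/mol in free energy (low modes after Grimme, 1 M) above the separated molecules at ωB97M-V/def2-TZVP//B3LYP-D3(BJ)/def2-SVP in the gas phase.

Now I keep the structures and change the method. On the geometries optimised at B3LYP-D3(BJ)/def2-SVP, the saddle point's and those of the minima on both sides, the barrier in electronic energy above the separated molecules in the gas phase comes to 12.8 kcal/mol at B3LYP-D3(BJ)/def2-SVP, 16.4 kcal/mol at M06-2X/def2-TZVP, 9.2 kcal/mol at PBE0-D3(BJ)/def2-SVP and 15.2 kcal/mol at ωB97M-V/def2-TZVP. I take each shift in turn. In electronic energy in the gas phase, the change from B3LYP-D3(BJ)/def2-SVP to M06-2X/def2-TZVP//B3LYP-D3(BJ)/def2-SVP raises the barrier, counted from the separated molecules, by 3.6 kcal/mol. In electronic energy in the gas phase, the change from B3LYP-D3(BJ)/def2-SVP to PBE0-D3(BJ)/def2-SVP//B3LYP-D3(BJ)/def2-SVP lowers the barrier, counted from the separated molecules, by 3.6 kcal/mol.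

Where does the step lead? The step has a -4.6 kcal/mol reaction energy in electronic energy between the minima at the two ends of the path at ωB97M-V/def2-TZVP//B3LYP-D3(BJ)/def2-SVP in the gas phase. The step shows a 2.0 kcal/mol reaction energy in electronic energy between the minima at the two ends of the path at B3LYP-D3(BJ)/def2-SVP in the gas phase.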